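What happens to the atoms in this step, and what does its barrier come to in two kinds of calculation? As drawn, `C[O:9][C:6](C)(C)[C@@H:2](N)[CH2:3]N>>C[O:9][C@@H:2](N)[C:6](C)(C)[CH2:3]N`: C6 carries a methoxy group through O9 and two methyl groups, its neighbour C2 carries an amino group and one hydrogen, and C3 is a methylene end with an amino group of its own. This step is classed by the bonds that change in it: a carbon-carbon bond forms, a carbon-oxygen bond forms, a carbon-carbon bond breaks and a carbon-oxygen bond breaks; the other members are steps that start from one molecule, taken from two public data sets and computed anew, that share this pattern. The class takes in which changing bonds share an atom and leaves out all else in a structure; in size the members go up to 10 non-hydrogen atoms. The reactant is a neutral open-chain diamine and methyl ether with no ring as drawn, and C3, C2 and C6 stand in a row along its chain. Four bonds change in the same step. C2-C3 breaks and C6-O9 breaks, while C6-C3 forms and C2-O9 forms. The methylene carbon C3 and the ether oxygen O9 trade places across the neighbouring carbons C2 and C6. At the saddle point C2, C3, C6 and O9 form a ring of four atoms. In the product, C2 bears the methoxy group beside its amino group and hydrogen, and C6 bears the aminomethyl group beside its two methyl groups. Gas phase, electronic energies, barriers from the minimum at the reactant end of the path; the geometries come from B3LYP-D3(BJ)/def2-SVP. This step's barrier reads 79.5 kcal/mol at B3LYP-D3(BJ)/def2-SVP and 88.0 kcal/mol at ωB97M-V/def2-TZVP, a move by +8.5 kcal/mol. Eight of ten of the 95 steps of its class computed alike show a move between +1.5 kcal/mol and +8.1 kcal/mol, with a median of +4.9 kcal/mol: this step lies over the upper end of that span. For a next step computed alike expect the barrier at ωB97M-V/def2-TZVP within 3.4 kcal/mol of its barrier at B3LYP-D3(BJ)/def2-SVP plus the class's median: in the class itself that held for eight of ten or more of the steps. Left as it stands, this step's 79.5 kcal/mol at B3LYP-D3(BJ)/def2-SVP lies 8.5 kcal/mol from its barrier at ωB97M-V/def2-TZVP; adding the median gives 84.4 kcal/mol and leaves 3.6 kcal/mol: outside the allowance. This step is one of the 95 steps counted.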